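`c1coc([C:7]([CH:1]=[CH2:5])=[O:9])c1.C1C[CH:3]=[CH:8]1`

A furan ring and a vinyl group sit on the carbonyl carbon C7 of the ketone `C=CC(=O)c1ccco1`, and the double bond C8-C3 of cyclobutene, `C1=CCC1`, lies inside a four-membered ring: `c1coc([C:7]([CH:1]=[CH2:5])=[O:9])c1.C1C[CH:3]=[CH:8]1>>c1coc([C:7]2=[CH:1][CH2:5][C@H:8]3CC[C@H:3]3[O:9]2)c1`. As drawn, from left to right, this step is a hetero-Diels-Alder reaction of a heterodiene with an alkene. In the ketone the heterodiene is the chain O9, C7, C1, C5: O9 is the carbonyl oxygen, C7 bears the furan ring, C1 bears one hydrogen, and C5 is a methylene end. In cyclobutene the alkene carbons C8 and C3 each bear one hydrogen and one ring methylene group, and these two methylene groups are bonded to each other. Two bonds form between the partners: C5-C8 joins the methylene end of the heterodiene to C8, and O9-C3 joins the carbonyl oxygen to C3. C7-O9 drops to a single bond, C5-C1 drops to a single bond, C8-C3 drops to a single bond, and C1-C7 rises to a double bond. New in the product `[CH:1]1=[C:7](c2ccco2)[O:9][C@@H:3]2CC[C@@H:8]2[CH2:5]1` is a six-membered ring of O9, C7, C1, C5, C8 and C3, fused to the four-membered ring along C8-C3; in it C7 bears the furan ring and O9 and has its double bond to C1. Both barriers count from the separated molecules, at B3LYP-D3(BJ)/def2-SVP, with geometries and harmonic frequencies of that level, as ideal gases at 298.15 K and 1 atm each; in this class two molecules meet at the saddle point. This step's numbers are for its exo transition state, which lies above the endo one. The Gibbs free energy of activation is the electronic barrier plus the changes in zero-point energy and thermal enthalpy, plus the entropy term, which is minus the temperature times the change in entropy. +14.3 kcal/mol: that is the correction of this step, whose barrier is 14.2 kcal/mol in electronic energy and 28.5 kcal/mol in free energy. At the saddle point the two partners travel and tumble as one body; the free motion that is lost shows in the entropy term, +13.6 kcal/mol by itself. Among 153 steps of this class the correction runs from +13.8 kcal/mol to +15.5 kcal/mol in four cases of five, with +14.6 kcal/mol as its median; the step told here lies inside that range. For a further step of the class: its electronic barrier plus 14.6 kcal/mol, margin 0.9 kcal/mol: enough in at least four of five counted steps. For this step the sum is 28.8 kcal/mol, the computed barrier 28.5 kcal/mol: a gap of 0.3 kcal/mol, inside the margin.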